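The forecaster could see the drawn structures, the list of bonds that change, and the method to be used; no length, bond order or energy from the calculation was at hand. The reactant is `CC(C)[C:5](=O)[CH:4](N)[CH3:7]`, a ketone whose carbonyl carbon C5 carries an isopropyl group on one side and C4 on the other. C4 bears the amino group and the methyl carbon C7, and H7 is one of the hydrogens on C7. The products are `N[CH:4]=[CH2:7]` and `CC(C)[CH:5]=O`. Read side by side, the drawings show that C5-H7 forms, that C7-H7 breaks and that C4-C5 breaks. C4-C7, drawn single in the reactant, rises to a double bond in the product. The reacting atoms C4, C5, H7 and C7 close a ring of four atoms at the transition state.

The forecaster reasoned that a four-membered arrangement of this kind is electronically unfavourable and should therefore cost a great deal of energy. It reasoned that the amino group on C4 could stabilise positive charge building on that carbon while the acyl group departs. The forecaster thought that the same group would conjugate with the emerging double bond between C4 and C7. The acyl fragment was thought to carry electron density fairly well. The barrier was accordingly expected to lie somewhat under that of an unsubstituted ketone. For the geometry, the forecaster assumed that the heavy-atom bond would be cleaved extensively at the saddle point. It reasoned that the acyl fragment should be almost detached and should swing round to pick up the hydrogen. The bond from C7 to H7 was expected to be stretched only moderately, with the hydrogen roughly shared between its two carbon partners. The forecaster judged that the transition state would be late, and it reasoned so from the energy balance it assumed and from the carbon-carbon bond it pictured as almost gone.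

The RGD1 data set reports no path followed from this saddle point at a DFT level; it assigned the saddle point to this reaction with a trained classifier. The saddle point and the energies are the set's: electronic energies at B3LYP-D3/TZVP in the gas phase, each side as the set optimised it, each molecule on its own. Ours, at B3LYP-D3(BJ)/def2-SVP on the set's geometries, are the bond orders (Wiberg, IAO basis) and the IAO charges.

The geometry of the four-membered ring comes before the energies. For the hydrogen's old bond, the optimised saddle point has a C7-H7 distance of 1.56 Å at the transition state. The forecast of 1.35 Å for C7-H7 is 0.21 Å shorter than the calculated value. On the hydrogen's two contacts: C5-H7 at the transition state, 1.26 Å, is shorter than C7-H7, 1.56 Å. The bond between the two carbon atoms that part is the next to examine, and the structure shows a C4-C5 distance of 1.86 Å at the transition state. As to this carbon-carbon separation, the forecast of 2.30 Å for C4-C5 is 0.44 Å longer than the calculated value.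

The bond orders describe the same picture in another measure. The bond order of C4-C5 at the transition state, 0.54, is larger than that of C7-H7, 0.28. The bond that links C4 and C7 has a C4-C7 bond order of 1.21 at the transition state. Expressed as shares of each bond's change between reactant and product, C7-H7 has made 71% of its change in bond order, and C4-C5 has made 42% of its change in bond order. C5-H7 has made 62% of its change in bond order. At the transition state, C4-C5 is less advanced than C7-H7. Averaged over the ring, the three forming and breaking bonds have made 59% of their change in bond order on average at the transition state. Concerning the position of the saddle point between the two sides: the blind forecast that the transition state would be late does not hold: this is a central transition state.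

The energies remain. The calculation finds a 23.4 kcal/mol reaction energy for the fragmentation. For the back reaction there is a 59.4 kcal/mol reverse barrier above the separate products. In the forward direction the climb comes out as a barrier of 82.8 kcal/mol above the reactant. The blind forecast of 78.0 kcal/mol for the barrier lies 4.8 kcal/mol under the calculated value.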